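What does the forecaster have in front of it? It has the structures, the bonds that change and the question asked, and it has none of the calculation's numbers. Let us put the same drawing on the board: `[C@@H]1([C@@H](S([CH:4]=[CH2:1])(=O)=O)C[C@H](N1)C(OC)=O)c1cc(ccc1)F.[N:6](C)([CH2:5])C>>C1[C@@H]([C@@H](N[C@@H]1C(=O)OC)c1cccc(F)c1)S(=O)([CH:4][CH2:1][CH2:5][N:6](C)C)=O`. As drawn, the step is an addition of a carbon radical to the methylene end of an alkene that bears a sulfonyl group.

We read the drawing together. C1 is the methylene end of the vinyl group, and C4 is the alkene carbon bound to sulfur. C5 is the radical carbon, bound to N6, and N6 bears two methyl groups. The sulfonyl group stands on a five-membered ring of four carbons and one nitrogen, and that ring also bears the ester group and the fluorophenyl group. Between the two sides C1-C5 forms and C1-C4 falls to a single bond. In the product as drawn, C4 carries the unpaired electron.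

The forecaster expected the partners to be well matched in polarity. It reasoned that the nitrogen lone pair should make C5 strongly nucleophilic. It also reasoned that the sulfonyl group should make C1 the electrophilic site. The forecaster argued that turning a carbon-carbon pi bond into a sigma bond should make the step strongly exothermic. It concluded that the transition state should be early, with the forming bond long. The forecaster judged that the free energy barrier should be somewhat above the electronic one. It reasoned that the associated partners should lose soft motions on tightening. It also assumed that contacts with the ring amine or the sulfonyl oxygens would need partial rearrangement.

We turn to the calculation: counting starts at the complex of the two partners, with gas-phase free energy (298 K, 1 atm, low modes treated after Grimme). OrbMol v2 (a neural network potential) provided both geometries and energies.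

How high is the climb? The computation gives a 4.8 kcal/mol barrier. The blind forecast of 5.5 kcal/mol for the barrier lay 0.7 kcal/mol too high. For the step as a whole we have a reaction energy of -12.1 kcal/mol, from the first minimum to the last. A single arrangement and conformer of the partners was followed, and a lower one is not ruled out.

Now the geometry, one bond at a time. The alkene bond shows C1-C4 of length 1.32 Å at the path's reactant end, C1-C4 at 1.35 Å in the transition structure and C1-C4 at 1.47 Å at the end of the path. The bond between the radical carbon and its nitrogen shows an N6-C5 separation of 1.37 Å at the start of the path, N6-C5 at 1.36 Å in the transition state and N6-C5 at 1.44 Å at the product end.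

That leaves the new bond itself. Here we find C1-C5 at 1.55 Å at the product end of the path and C1-C5 at 2.45 Å in the transition structure. The guess of 2.38 Å for C1-C5 lay 0.07 Å too short. The potential imitates ωB97M-V in def2-TZVPD.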